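We have `CC(C)/[CH:2]=[CH:1]/[O:3][CH2:5][C:7]#[CH:6]>>CC(C)[C@@H:2]([CH:6]=[C:7]=[CH2:5])[CH:1]=[O:3]` on the board, so let us begin with the groups. C2 carries an isopropyl group and one hydrogen, and a double bond joins it to C1. C1 bears the ether oxygen O3. O3 is bonded to the methylene carbon C5, and C5 is attached to C7, one end of the alkyne. The other end of that alkyne, C6, carries a hydrogen. On the right of the arrow, C2 is a saturated carbon holding the isopropyl group, the aldehyde carbon C1 and the allene end C6. Let us read along the chain C2, C1, O3, C5, C7, C6: these are the six atoms of the ring at the transition state. One bond forms, C2-C6, and one breaks, O3-C5. In the drawing, C1-O3 rises to a double bond, C2-C1 drops to a single bond, C5-C7 rises to a double bond and C7-C6 drops to a double bond.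

As drawn, from left to right, this step is a propargyl Claisen-type [3,3]-sigmatropic rearrangement to an allene.

What would we say from the structures alone? The forecaster reasoned that no charges or radicals needed to form, and it expected a single barrier. The forecaster expected the isopropyl group on C2 to push that barrier up. The forecaster argued that the linear alkyne end would push it up as well. It reasoned that the allene would be a less stable unsaturation than an ordinary alkene, and it concluded that this would cut into the driving force. That driving force should come from a strong carbonyl double bond and a new carbon-carbon single bond replacing a weak carbon-oxygen single bond and a carbon-carbon pi bond. The forecaster concluded that the barrier should be a little above that of the unsubstituted allyl vinyl ether, and it expected a reaction clearly downhill but weakened by the allene.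

Before we write any energy on the board, we fix the terms: the level is ωB97M-V/def2-TZVP//B3LYP-D3(BJ)/def2-SVP in the gas phase and the energies are given in electronic energy, unless something else is named; a barrier is counted from the reactant at its lowest located minimum.

How high is the climb? The calculation gives a barrier of 31.8 kcal/mol in electronic energy above the reactant at its lowest located minimum at ωB97M-V/def2-TZVP//B3LYP-D3(BJ)/def2-SVP in the gas phase. The blind forecast of 30.0 kcal/mol for the barrier in electronic energy above the reactant at its lowest located minimum at ωB97M-V/def2-TZVP//B3LYP-D3(BJ)/def2-SVP in the gas phase was 1.8 kcal/mol too low, which counts as a hit.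

Now we hold the structures still and change only the way the energy is evaluated. On the geometries optimised at B3LYP-D3(BJ)/def2-SVP, the saddle point's and those of the minima on both sides, the barrier in electronic energy above the reactant at its lowest located minimum in the gas phase comes to 27.4 kcal/mol at B3LYP-D3(BJ)/def2-SVP, 31.5 kcal/mol at M06-2X/6-31G(d), 28.5 kcal/mol at PBE0-D3(BJ)/def2-SVP and 31.8 kcal/mol at ωB97M-V/def2-TZVP. Set against B3LYP-D3(BJ)/def2-SVP, M06-2X/6-31G(d)//B3LYP-D3(BJ)/def2-SVP raises the barrier, counted from the reactant at its lowest located minimum, by 4.1 kcal/mol, both in electronic energy in the gas phase. Next on the board, set against B3LYP-D3(BJ)/def2-SVP, PBE0-D3(BJ)/def2-SVP//B3LYP-D3(BJ)/def2-SVP raises the barrier, counted from the reactant at its lowest located minimum, by 1.1 kcal/mol, both in electronic energy in the gas phase.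

One last column goes on the board. Going from the gas phase to a conductor-like polarizable continuum model of acetonitrile at B3LYP-D3(BJ)/def2-SVP, in electronic energy, moves the barrier, counted from the reactant at its lowest located minimum, by 0.1 kcal/mol, which counts as about the same. The second model of that solvent comes next: going from the gas phase to the SMD (solvation model based on density) continuum model of acetonitrile at B3LYP-D3(BJ)/def2-SVP, in electronic energy, moves the barrier, counted from the reactant at its lowest located minimum, by 0.2 kcal/mol, which counts as about the same. Switching solvents, going from the gas phase to a conductor-like polarizable continuum model of toluene at B3LYP-D3(BJ)/def2-SVP, in electronic energy, moves the barrier, counted from the reactant at its lowest located minimum, by 0.0 kcal/mol, which counts as about the same. To finish the solvent column, going from the gas phase to the SMD (solvation model based on density) continuum model of toluene at B3LYP-D3(BJ)/def2-SVP, in electronic energy, moves the barrier, counted from the reactant at its lowest located minimum, by 0.3 kcal/mol, which counts as about the same.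

Where does the step lead? We have a reaction energy of -22.6 kcal/mol in electronic energy between the minima at the two ends of the path at ωB97M-V/def2-TZVP//B3LYP-D3(BJ)/def2-SVP in the gas phase. We also have a reaction energy of -22.6 kcal/mol in electronic energy between the separate, relaxed molecules of the two sides at ωB97M-V/def2-TZVP//B3LYP-D3(BJ)/def2-SVP in the gas phase. We add a reaction energy of -24.3 kcal/mol in electronic energy between the minima at the two ends of the path at B3LYP-D3(BJ)/def2-SVP in the gas phase. The blind forecast of -14.0 kcal/mol for the reaction energy in electronic energy between the separate, relaxed molecules of the two sides at ωB97M-V/def2-TZVP//B3LYP-D3(BJ)/def2-SVP in the gas phase was 8.6 kcal/mol too high.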